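Start with the drawing, and ask only what it can answer: `FC(F)[CH2:7][OH:4].COCC[CH:6]=[O:5]>>FC(F)[CH:7]=[O:4].COCC[CH2:6][OH:5]`. C7 carries O4, H7 and a difluoromethyl group, and H4 sits on O4. C6 is a carbonyl carbon, double-bonded to O5, and its chain runs through two methylene groups to a methoxy group. What must change? H7-C6 forms, H4-O5 forms, H7-C7 breaks and O4-H4 breaks. C7-O4 rises to a double bond, and C6-O5 drops to a single bond.

The step drawn here, read from left to right, is an uncatalysed transfer of two hydrogens from an alcohol to a carbonyl group.

The drawing leaves two questions open. How high is the saddle point? And how far does the number depend on the level that reports it? Neither can be asked until the level is named. The saddle point and the minima on both sides were optimised at B3LYP-D3(BJ)/def2-SVP, and every other level here is a single point on those geometries. The level is B3LYP-D3(BJ)/def2-SVP in the gas phase, the energies are given in electronic energy and a barrier is counted from the separated molecules, unless something else is named.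

What does the geometry's own level report? The calculation finds a 20.6 kcal/mol barrier at B3LYP-D3(BJ)/def2-SVP in the gas phase, in electronic energy, above the separated molecules. Beside it stands a reaction energy of 5.5 kcal/mol at B3LYP-D3(BJ)/def2-SVP in the gas phase, in electronic energy, between the separate, relaxed molecules of the two sides.

A sceptic asks next what another level reports for this one saddle point. Take B3LYP/def2-SVP first. Here the step has a 26.6 kcal/mol barrier at B3LYP/def2-SVP//B3LYP-D3(BJ)/def2-SVP in the gas phase, in electronic energy, above the separated molecules. The two sides are separated by a reaction energy of 6.2 kcal/mol at B3LYP/def2-SVP//B3LYP-D3(BJ)/def2-SVP in the gas phase, in electronic energy, between the separate, relaxed molecules of the two sides. Which way is the shift, and how large? From B3LYP-D3(BJ)/def2-SVP to B3LYP/def2-SVP//B3LYP-D3(BJ)/def2-SVP the barrier, counted from the separated molecules, rises by 6.0 kcal/mol; both barriers are in electronic energy in the gas phase.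

Now a second functional, on the same basis set: PBE0-D3(BJ)/def2-SVP. The computed saddle point lies at a 19.0 kcal/mol barrier at PBE0-D3(BJ)/def2-SVP//B3LYP-D3(BJ)/def2-SVP in the gas phase, in electronic energy, above the separated molecules. For the two sides there is a reaction energy of 6.0 kcal/mol at PBE0-D3(BJ)/def2-SVP//B3LYP-D3(BJ)/def2-SVP in the gas phase, in electronic energy, between the separate, relaxed molecules of the two sides. And the shift? From B3LYP-D3(BJ)/def2-SVP to PBE0-D3(BJ)/def2-SVP//B3LYP-D3(BJ)/def2-SVP the barrier, counted from the separated molecules, falls by 1.6 kcal/mol; both barriers are in electronic energy in the gas phase.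

What happens when only the basis set is exchanged? The level to ask is PBE0-D3(BJ)/def2-TZVP. The step now has a 24.2 kcal/mol barrier at PBE0-D3(BJ)/def2-TZVP//B3LYP-D3(BJ)/def2-SVP in the gas phase, in electronic energy, above the separated molecules. Beside it stands a reaction energy of 6.7 kcal/mol at PBE0-D3(BJ)/def2-TZVP//B3LYP-D3(BJ)/def2-SVP in the gas phase, in electronic energy, between the separate, relaxed molecules of the two sides. Measured from the geometry's own level, what is the shift? From B3LYP-D3(BJ)/def2-SVP to PBE0-D3(BJ)/def2-TZVP//B3LYP-D3(BJ)/def2-SVP the barrier, counted from the separated molecules, rises by 3.6 kcal/mol; both barriers are in electronic energy in the gas phase.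

One level remains, ωB97M-V/def2-TZVP, with a third functional on that basis set. The calculation arrives at a 30.6 kcal/mol barrier at ωB97M-V/def2-TZVP//B3LYP-D3(BJ)/def2-SVP in the gas phase, in electronic energy, above the separated molecules. The two sides are separated by a reaction energy of 6.5 kcal/mol at ωB97M-V/def2-TZVP//B3LYP-D3(BJ)/def2-SVP in the gas phase, in electronic energy, between the separate, relaxed molecules of the two sides. What shift does this last level bring? From B3LYP-D3(BJ)/def2-SVP to ωB97M-V/def2-TZVP//B3LYP-D3(BJ)/def2-SVP the barrier, counted from the separated molecules, rises by 10.0 kcal/mol; both barriers are in electronic energy in the gas phase.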